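The one bond to make in `c1ccc([C:1]#[N+:2][N-:4][C:7](c2cccnc2)=[CH2:6])cc1>>c1ccc([C:1]2=[N:2][N:4]=[C:7](c3cccnc3)[CH2:6]2)cc1` is C1-C6, and no bond has to break outright. C1 is the nitrile carbon that carries the phenyl ring. C6 is the methylene end of the vinyl group on C7. Between them stand N2, with a formal positive charge, and N4, with a formal negative charge.

What happens to the bonds already drawn? C1-N2 drops from a triple to a double bond, C7-C6 drops to a single bond, and N4-C7 rises to a double bond. The formal charges are gone from the product, which carries a five-membered ring with its two nitrogens side by side. The step drawn here, read from left to right, is a 1,5-electrocyclisation of an N-vinyl nitrile imine.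

How high is the saddle point on the way to C1-C6, and what energy separates the two sides? The saddle point and the minima on both sides were optimised at B3LYP-D3(BJ)/def2-SVP in the gas phase. Unless something else is named, an energy here is an electronic energy at B3LYP-D3(BJ)/def2-SVP in the gas phase, and a barrier is counted from the reactant at its lowest located minimum. The calculation gives a barrier of 16.0 kcal/mol in electronic energy above the reactant at its lowest located minimum at B3LYP-D3(BJ)/def2-SVP in the gas phase. Between the two sides stands a reaction energy in electronic energy between the separate, relaxed molecules of the two sides at B3LYP-D3(BJ)/def2-SVP in the gas phase that comes to -41.9 kcal/mol.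

What number does a second level put on this same saddle point? Every other level here is a single point on those optimised structures. B3LYP-D3(BJ)/6-31G(d) keeps the functional and changes the basis set. Its single point returns a barrier of 13.1 kcal/mol in electronic energy above the reactant at its lowest located minimum at B3LYP-D3(BJ)/6-31G(d)//B3LYP-D3(BJ)/def2-SVP in the gas phase. For the two sides it has a reaction energy in electronic energy between the separate, relaxed molecules of the two sides at B3LYP-D3(BJ)/6-31G(d)//B3LYP-D3(BJ)/def2-SVP in the gas phase that comes to -46.6 kcal/mol. Going from B3LYP-D3(BJ)/def2-SVP to B3LYP-D3(BJ)/6-31G(d)//B3LYP-D3(BJ)/def2-SVP, in electronic energy in the gas phase, lowers the barrier, counted from the reactant at its lowest located minimum, by 2.9 kcal/mol.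

And with a new functional and a new basis set at once? ωB97X-D/6-311+G(d,p) brings both. Its single point carries a barrier of 14.2 kcal/mol in electronic energy above the reactant at its lowest located minimum at ωB97X-D/6-311+G(d,p)//B3LYP-D3(BJ)/def2-SVP in the gas phase. For the two sides there is a reaction energy in electronic energy between the separate, relaxed molecules of the two sides at ωB97X-D/6-311+G(d,p)//B3LYP-D3(BJ)/def2-SVP in the gas phase that comes to -50.7 kcal/mol. Going from B3LYP-D3(BJ)/def2-SVP to ωB97X-D/6-311+G(d,p)//B3LYP-D3(BJ)/def2-SVP, in electronic energy in the gas phase, lowers the barrier, counted from the reactant at its lowest located minimum, by 1.8 kcal/mol.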